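The question is how high the barrier of the step `CC(C)(C)[N+:9](=[CH2:5])[O-:8].CO[CH:2]=[CH2:6]>>CO[C@H:2]1[CH2:5][N:9](C(C)(C)C)[O:8][CH2:6]1` stands, how long its two forming bonds are at the transition state, and where on the path that transition state lies.

A forecaster working blind could see the structures, the bonds that change, the level, the medium and what was asked, but it could see no number of the calculation. The step drawn here, read from left to right, is a 1,3-dipolar cycloaddition of a nitrone to an alkene. Partner A is `[CH2:5]=[N+:9]([O-:8])C(C)(C)C`, which bears C5, O8 and N9, and partner B is `[CH2:6]=[CH:2]OC`, which bears C2 and C6. N9 carries the tert-butyl group, and the methoxy group stands on C2. C5-C2 and O8-C6 form and close a five-membered ring of C2, C5, N9, O8 and C6, while C5-N9 and C2-C6 each drop to a single bond.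

The forecaster thought the methoxy group should make partner B electron-rich and should concentrate its nucleophilic character on C6. It expected C5 to be the most electrophilic end of partner A. The forecaster reasoned that this would be a poor electronic pairing, since O8 would bond to C6 while C5 would bond to C2. It concluded that the polarization would be muted and that neither forming bond would run far ahead of the other. The forecaster expected C5-C2 to be the longer of the two at the transition state, since the oxygen end of the dipole would meet the nucleophilic carbon. It reasoned that the weaker pairing would put the barrier noticeably higher than for the best-matched pairing of these partners. The step should still be facile, the forecaster argued, for a nitrone with no substituent on C5. The forecaster concluded that the transition state should stand centrally on the path.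

The calculation locates a saddle point with a single imaginary frequency of 492i cm-1, and along the path the bonds change in one stage. Take the carbon-carbon bond: the optimised structure has a C5-C2 distance of 2.07 Å at the transition state. The forecast of 2.28 Å for C5-C2 turned out 0.21 Å too long. Across the other gap lies an O8-C6 distance of 2.06 Å. The forecast of 2.15 Å for O8-C6 turned out 0.09 Å too long, which counts as a hit. The closed ring has a C5-C2 distance of 1.54 Å at the product end of the path and an O8-C6 distance of 1.41 Å.

How far have these bonds come in electronic terms? The bond orders are of Wiberg's kind, in the IAO basis and the charges are IAO charges, at B3LYP-D3(BJ)/def2-SVP. The saddle point carries a bond order of 0.46 for C5-C2 at the transition state and a bond order of 0.40 for O8-C6. The bonds of the two partners stand there with a bond order of 1.32 for C5-N9, a bond order of 1.41 for C2-C6 and a bond order of 1.20 for N9-O8. On the scale from reactant to product, C5-C2 stands at 48% of its change in bond order, and O8-C6 stands at 42% of its change in bond order. The two forming bonds have made 45% of their change in bond order on average. The blind forecast that the transition state would be central holds: this is a central transition state.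

Next comes the charge. Between the two molecules, partner B has given up 0.04 e of charge at the transition state, and partner A has taken up 0.04 e of charge at the transition state. At the oxygen end of the dipole the path leads from O8 with a charge of -0.52 e at the reactant end of the path to O8 with a charge of -0.43 e at the transition state. The carbon that meets this oxygen goes from C6 with a charge of -0.41 e at the reactant end of the path to C6 with a charge of -0.26 e at the transition state. At the carbon-carbon contact the path runs from C5 with a charge of -0.25 e at the reactant end of the path to C5 with a charge of -0.19 e at the transition state, and its partner atom passes from C2 with a charge of 0.07 e at the reactant end of the path to C2 with a charge of 0.03 e at the transition state. On the frontier orbitals, the gap from the HOMO of partner B to the LUMO of partner A at B3LYP-D3(BJ)/def2-SVP, 5.8 eV, is smaller than the gap from the HOMO of partner A to the LUMO of partner B at B3LYP-D3(BJ)/def2-SVP, 6.9 eV.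

That leaves the energies. The setting, unless another is named: enthalpy, ωB97M-V/def2-TZVP//B3LYP-D3(BJ)/def2-SVP, the gas phase, with a barrier measured from the complex of the two partners. The path computed for this step runs through the exo saddle point, though the endo one is lower in energy. Taking the saddle point apart into its two molecules, the electronic distortion energy of partner B at B3LYP-D3(BJ)/def2-SVP in the gas phase, 12.5 kcal/mol, is smaller than that of partner A, 18.1 kcal/mol. The two distorted molecules meet with an electronic interaction energy of -14.8 kcal/mol between the two distorted partners at the transition state at B3LYP-D3(BJ)/def2-SVP in the gas phase. The 18.1 kcal/mol of electronic energy to distort partner A, the 12.5 kcal/mol of electronic energy to distort partner B and the electronic interaction energy of -14.8 kcal/mol between them add up to the barrier of 15.8 kcal/mol in electronic energy above the separated molecules at B3LYP-D3(BJ)/def2-SVP in the gas phase. The step as a whole comes with a reaction energy that comes to -20.1 kcal/mol between the minima at the two ends of the path, in enthalpy at ωB97M-V/def2-TZVP//B3LYP-D3(BJ)/def2-SVP in the gas phase. The climb that the question asks about stands at a 25.3 kcal/mol barrier above the complex of the two partners, in enthalpy at ωB97M-V/def2-TZVP//B3LYP-D3(BJ)/def2-SVP in the gas phase. The blind forecast of 16.5 kcal/mol for the barrier in enthalpy above the complex of the two partners at ωB97M-V/def2-TZVP//B3LYP-D3(BJ)/def2-SVP in the gas phase turned out 8.8 kcal/mol too low.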